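In `C[C@@:3]1([CH:7]=O)[CH:9]=[CH:1][CH:6]=[C:5]1C1CCCC1>>C[C:3]1=[CH:9][CH:1]=[CH:6][C@:5]1(C1CCCC1)[CH:7]=O` the bond to be made is C7-C5 and the bond to be broken is C7-C3. The step drawn here, read from left to right, is a [1,5]-sigmatropic shift of an acyl group around a cyclopentadiene ring.

What does the reactant look like? It holds a ring of five carbons, running C3, C9, C1, C6, C5 and closing from C5 back to C3. C3 is the one saturated ring atom. It bears a methyl group and a formyl group, whose carbon is C7, and it is drawn with a defined configuration. The ring has two carbon-carbon double bonds, C1-C9 and C5-C6, linked through the single bond C6-C1. C5 bears a cyclopentyl group, and C9, C1 and C6 bear one hydrogen each.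

How are the two reacting ring atoms placed? C3 and C5 are direct neighbours in the ring, so the formyl group passes from one ring atom to the next. It stays whole: C7 keeps its hydrogen and its double bond to oxygen. The methyl group stays on C3 and the cyclopentyl group stays on C5.

What happens to the ring's double bonds? C3-C9 rises to a double bond, and so does C6-C1. C5-C6 drops to a single bond, and so does C1-C9.

What is new in the product? The saturated ring atom is now C5, which bears the cyclopentyl group and the formyl group and is drawn with a defined configuration. C3 is now a double-bonded ring carbon that bears the methyl group alone.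

Counted from the reactant at its lowest located minimum: electronic energies, gas phase, geometries from B3LYP-D3(BJ)/def2-SVP throughout. -0.1 kcal/mol: by so much this step's barrier moves from B3LYP-D3(BJ)/def2-SVP, 13.8 kcal/mol, to B3LYP-D3(BJ)/def2-TZVP, 13.7 kcal/mol. That move has a median of +0.3 kcal/mol in its class (136 steps computed alike) and runs from -0.4 kcal/mol to +0.8 kcal/mol in eight of ten: this step lies inside that span. Between B3LYP-D3(BJ)/def2-SVP and B3LYP-D3(BJ)/def2-TZVP the class's median move is small, +0.3 kcal/mol: on a next step of this class computed alike it is the allowance that counts: 0.7 kcal/mol around the barrier at B3LYP-D3(BJ)/def2-SVP with the median added, as in eight of ten or more of these steps. On this step itself 13.8 kcal/mol with the median added gives 14.1 kcal/mol, 0.4 kcal/mol from the 13.7 kcal/mol at B3LYP-D3(BJ)/def2-TZVP: within that allowance; taken as it is, the barrier at B3LYP-D3(BJ)/def2-SVP misses that at B3LYP-D3(BJ)/def2-TZVP by 0.1 kcal/mol; this step is itself among the 136 steps counted.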